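`Fc1cc(F)cc([N+:8]([CH-:5][CH:9]=[CH2:2])=[CH2:6])c1`

Start with what sits on the reacting atoms. N8 carries a phenyl ring with two fluorines, each meta to N8, and that ring stays untouched through the step. N8 is also bonded to two carbons: C6, a methylene end joined to N8 by a double bond, and C5, a carbon with one hydrogen. The drawing puts a formal plus charge on N8 and a formal minus charge on C5. C5 in turn carries a vinyl group: C9, with one hydrogen, and then C2, a methylene end joined to C9 by a double bond. So the reactant holds an open chain of five atoms, C6, N8, C5, C9 and C2, with a methylene carbon at each end and nothing on either end beyond its two hydrogens. The step as drawn is `Fc1cc(F)cc([N+:8]([CH-:5][CH:9]=[CH2:2])=[CH2:6])c1>>Fc1cc(F)cc([N:8]2[CH:5]=[CH:9][CH2:2][CH2:6]2)c1`. As drawn, from left to right, this step is a 1,5-electrocyclisation of a C-vinyl azomethine ylide.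

The two methylene ends are the atoms that meet: C6-C2 forms. C5-C9 rises to a double bond. N8-C6 drops to a single bond, and C9-C2 drops to a single bond. The product, `Fc1cc(F)cc([N:8]2[CH:5]=[CH:9][CH2:2][CH2:6]2)c1`, is new in its five-membered ring of N8 and four carbons, with its one double bond between C5 and C9. The formal charges are gone, C6 and C2 each still bear two hydrogens, and the fluorinated phenyl ring stays on N8.

Gas phase, electronic energies, barriers from the reactant at its lowest located minimum; the geometries come from B3LYP-D3(BJ)/def2-SVP. 8.2 kcal/mol at M06-2X/def2-TZVP, 6.7 kcal/mol at ωB97M-V/def2-TZVP: this step's barrier moves by -1.5 kcal/mol between the two. For that change the class's median is -1.6 kcal/mol over 93 steps computed alike; eight of ten lie between -2.4 kcal/mol and -1.4 kcal/mol; this step lies inside that span. A next step of this class computed alike: its barrier at M06-2X/def2-TZVP plus the class's median, give or take 0.8 kcal/mol, is what to expect at ωB97M-V/def2-TZVP: it held in eight of ten or more of these steps. For this step too the sum came within the allowance: 6.6 kcal/mol, 0.1 kcal/mol from its barrier at ωB97M-V/def2-TZVP; with nothing added the two barriers lie 1.5 kcal/mol apart; this step is itself among the 93 steps counted.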